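`O=[C:8]=[CH:7]F.C1COC(C[CH:2]=[O:9])O1`

Each of the four ketenes carries one hydrogen and one varied group on its terminal carbon C7, while the central carbon C8 holds only the ketene oxygen. The ketene is `O=[C:8]=[CH:7]F` in the fluoro member, `O=[C:8]=[CH:7]Br` in the bromo member, `O=[C:8]=[CH:7]Cl` in the chloro member and `C[CH:7]=[C:8]=O` in the methyl member. The fluoro, bromo and chloro members place a halogen directly on C7, and the methyl member places a carbon there. The varied group stands on a reacting atom itself, and C7 joins it to C8. The other molecule is the same throughout: the aldehyde `[O:9]=[CH:2]CC1OCCO1`, whose carbonyl carbon C2 bears one hydrogen and a methylene group, and whose carbonyl oxygen is O9. That methylene group leads to a five-membered ring holding two oxygen atoms.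

The fluoro member stands for all four: `O=[C:8]=[CH:7]F.C1COC(C[CH:2]=[O:9])O1>>O=[C:8]1[C@H:7](F)[C@@H:2](CC2OCCO2)[O:9]1`. Two bonds form between the molecules: C7-C2 forms, joining the two carbons, and C8-O9 forms, joining the central ketene carbon to the aldehyde oxygen. C7-C8 drops to a single bond, and C2-O9 drops to a single bond. The ketene oxygen remains a carbonyl oxygen on C8. The product is a four-membered lactone ring, with the varied group and the methylene group on neighbouring ring carbons.

From the structures one would expect the ranking to turn on how the group on C7 tunes the ketene. The forecaster reasoned that the approach of O9 to C8 would govern the barrier and that negative charge would gather at C7. A group pulling electron density from C7 should then help in two ways, by lowering the empty orbital on C8 and by stabilising that charge. The forecaster expected that all three halogens would lie below the methyl member. The alkyl group should raise that orbital and destabilise the charge. Bromine and chlorine should accommodate the charge best through polarizability and low-lying empty orbitals. The forecaster thought that fluorine would feed its lone pairs back into the ketene and repel the charge on C7. The forecaster judged that bromine would edge out chlorine by its greater polarizability. The forecaster expected that the bromo member would have the lowest barrier, that the chloro member would come close behind, then the fluoro member, and that the methyl member would be clearly highest.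

In what comes next, barriers are counted from the separated molecules; unless something else is named they are given in electronic energy, in the gas phase, at ωB97M-V/def2-TZVP//B3LYP-D3(BJ)/def2-SVP. The blind forecast that the barriers would rise in the order the bromo member, the chloro member, the fluoro member and the methyl member does not hold: in rising order of the barrier in electronic energy above the separated molecules at ωB97M-V/def2-TZVP//B3LYP-D3(BJ)/def2-SVP in the gas phase: the fluoro member, 10.0 kcal/mol; the chloro member, 15.3 kcal/mol, and the bromo member, 15.8 kcal/mol, about the same; the methyl member, 21.8 kcal/mol. The barriers cover a range of 11.8 kcal/mol between the lowest and the highest value of the barrier in electronic energy above the separated molecules at ωB97M-V/def2-TZVP//B3LYP-D3(BJ)/def2-SVP in the gas phase in the series.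

Now the reaction energies. In the calculation, in rising order of the reaction energy in electronic energy between the separate, relaxed molecules of the two sides at ωB97M-V/def2-TZVP//B3LYP-D3(BJ)/def2-SVP in the gas phase: the fluoro member, -47.7 kcal/mol; the chloro member, -41.1 kcal/mol; the bromo member, -39.9 kcal/mol; the methyl member, -35.5 kcal/mol. Does the reaction energy go along with the barrier here?

Among the four members, in every pair that differs in both, the lower barrier in electronic energy above the separated molecules at ωB97M-V/def2-TZVP//B3LYP-D3(BJ)/def2-SVP in the gas phase goes with the lower reaction energy between the separate, relaxed molecules of the two sides.

The next quantities belong to the transition states. Charges are IAO charges and bond orders are Wiberg bond orders in the IAO basis, at B3LYP-D3(BJ)/def2-SVP. How far have the two forming bonds come? On average the two forming bonds stand at 34% of their change in bond order at the transition state of the fluoro member; on average the two forming bonds stand at 36% of their change in bond order at the transition state of the chloro member; on average the two forming bonds stand at 38% of their change in bond order at the transition state of the methyl member. On average the two forming bonds stand at 40% of their change in bond order at the transition state of the bromo member, and the transition state of the bromo member is central. For the other three, the transition state of the fluoro member is early, the transition state of the chloro member is early, and the transition state of the methyl member is early.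

Next, the distance across the forming carbon-carbon bond. In the optimised structures, in rising order of the length of C7-C2 at the transition state: the methyl member, 2.37 Å, and the chloro member, 2.39 Å, and the bromo member, 2.40 Å, about the same; the fluoro member, 2.46 Å. How evenly the two bonds change is a separate question: the calculation has a synchronicity of 0.69 at the transition state of the fluoro member and a synchronicity of 0.71 at the transition state of the bromo member. Beside them stand a synchronicity of 0.76 at the transition state of the chloro member and a synchronicity of 0.81 at the transition state of the methyl member.

The charges come atom by atom, beginning at the carbon that bears the varied group. On the computed structures, in rising order of the charge on C7 at the transition state: the bromo member, -0.41 e; the chloro member, -0.34 e; the methyl member, -0.30 e; the fluoro member, -0.06 e. How does the charge on C7 stand beside the barrier?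

Among the four members, in three of the five pairs that differ in both, the lower barrier in electronic energy above the separated molecules at ωB97M-V/def2-TZVP//B3LYP-D3(BJ)/def2-SVP in the gas phase goes with the less negative charge on C7 at the transition state, in the other two with the more negative: the two do not go one way together.

Next comes C8. Here the calculation yields a second ordering: in rising order of the charge on C8 at the transition state: the fluoro member, 0.41 e; the bromo member, 0.44 e, and the chloro member, 0.44 e, and the methyl member, 0.44 e, about the same. The aldehyde oxygen follows: the computed structures have O9 with a charge of -0.33 e at the transition state of the fluoro member and O9 with a charge of -0.32 e at the transition state of the bromo member. The other two members show O9 with a charge of -0.36 e at the transition state of the chloro member and O9 with a charge of -0.38 e at the transition state of the methyl member. What of the barrier and the charge on O9?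

Among the four members, in every pair that differs in both, the lower barrier in electronic energy above the separated molecules at ωB97M-V/def2-TZVP//B3LYP-D3(BJ)/def2-SVP in the gas phase goes with the less negative charge on O9 at the transition state; in two further pairs the barrier differs though that charge does not.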